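`C[C@:7]12C[C@H:9]1[C@H:8]1N[C@H:1]12`

At the saddle point of this step the reacting atoms C7, C9, C8 and C1 form a ring of four atoms, and the reaction as drawn is `C[C@:7]12C[C@H:9]1[C@H:8]1N[C@H:1]12>>C[C:7]1=[CH:1]N[CH:8]=[CH:9]C1`. A class here gathers steps in which the same bonds change; in this step two carbon-carbon bonds break and two carbon-carbon single bonds become double bonds; its fellow members are steps that start from one molecule, from two public data sets, recomputed here. Membership goes by the changing bonds and by which of them share an atom, not by what else the molecule bears; the largest member has 10 non-hydrogen atoms.

The reactant is a saturated tricyclic amine. C7 is bonded to C9 and to C1, and C8 is bonded to C9 and to C1. The edge C7-C9 belongs to a cyclopropane ring, whose third corner is a methylene group. The edge C8-C1 belongs to an aziridine ring, whose third corner is a nitrogen bearing one hydrogen. C7 carries a methyl group and is the only one of the four labelled atoms without a hydrogen; C9, C8 and C1 each carry one hydrogen. In the step, C7-C9 breaks and C8-C1 breaks. C7-C1 rises to a double bond, and C9-C8 rises to a double bond. The product is a dihydropyridine: a new six-membered ring of five carbons and one nitrogen, in which the methylene group links C7 to C9 and the nitrogen links C1 to C8. C7 is now a double-bond carbon bearing the methyl group, and C1, C8 and C9 are double-bond carbons bearing one hydrogen each.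

Both barriers count from the minimum at the reactant end of the path, at B3LYP-D3(BJ)/def2-SVP in the gas phase, with geometries and harmonic frequencies of that level; in this class one molecule passes through the saddle point. To the electronic barrier is added the change in zero-point energy, the energy that a molecule's vibrations keep even at absolute zero. The electronic barrier of this step, 50.8 kcal/mol, becomes 48.4 kcal/mol with zero-point energy: the correction amounts to -2.4 kcal/mol. Among 63 steps of this class the correction runs from -4.4 kcal/mol to -2.0 kcal/mol in four cases of five, with -3.1 kcal/mol as its median; the step told here lies inside that range. With 3.1 kcal/mol taken off, the electronic barrier met the barrier with zero-point energy within 1.3 kcal/mol in at least four of five counted steps; the same serves for a further step of the class. The rule's answer for this step is 47.7 kcal/mol, the calculated barrier 48.4 kcal/mol; they part by 0.7 kcal/mol: inside the margin.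

How often such an estimate holds was counted on some computed cases of the class; for further cases it may hold less often.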